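Bonds to track in `CCC(=O)[C@H:4]1[CH2:3][C:7](OC)=[N:5]1>>CCC(=O)/[CH:4]=[N:5]\[C:7](OC)=[CH2:3]`: C3-C4, C3-C7, N5-C4 and C7-N5. As drawn, from left to right, this step is a four-electron ring opening of a 1-azetine.

Start with the reactant, `CCC(=O)[C@H:4]1[CH2:3][C:7](OC)=[N:5]1`. It has a four-membered ring with one nitrogen and three carbons. Going round that ring: C4, C3, C7, N5, and back to C4. The ring holds one double bond, between C7 and N5. The product, `[CH2:3]=[C:7](/[N:5]=[CH:4]\C(=O)CC)OC`, has no ring. It is an open chain of those same four atoms, now in the order C3, C7, N5, C4, with the ketone at the C4 end and a methylene end at C3. Nothing enters or leaves, so reactant and product are isomers.

Now the bonds, one at a time. C3-C4 breaks, and this is the ring bond that goes. C3-C7 rises to a double bond. N5-C4 rises to a double bond. C7-N5 drops to a single bond. No pair of atoms becomes newly bonded here: every bond in the chain of the product already joins the same two atoms in the ring of the reactant. Read along the chain, the product runs double, single, double: C3 to C7, C7 to N5, N5 to C4.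

Next, what each reacting atom carries. C4 bears the propanoyl group, attached through its carbonyl carbon, and one hydrogen, and it keeps both in the product. The carbon-oxygen double bond of that group therefore stands next to C4 in both structures, and the ethyl end stands on the other side of the carbonyl carbon, attached to no reacting atom. C4 is drawn as a stereocentre in the reactant, with four different neighbours. In the product it has three neighbours, and the stereocentre is gone. C3 carries two hydrogens in both structures and no other group. C7 bears the methoxy group, attached through oxygen, and keeps it, so its three neighbours stay C3, N5 and that oxygen. N5 carries no group at all: its neighbours are C4 and C7 on both sides of the arrow.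

A bond's progress is the share made of its change in Wiberg bond order from end to end of the path; the energies, electronic, in the gas phase, at B3LYP-D3(BJ)/def2-SVP, count from the minimum at the reactant end of the path. This step's barrier is 32.7 kcal/mol and its reaction energy +9.0 kcal/mol. The saddle point in numbers: C3-C4 2.19 Å (bond order 0.50). The breaking bond has come 52% of its way at the saddle point; the 284 steps of its class computed alike show a median of 46%, eight of ten between 44% and 50%: this step lies over the upper end of that span. Up to a reaction energy of -6.2 kcal/mol, their median, these steps make up the more downhill half, with saddle points at a median of 45%; the other half at 47%: in this class the bonds have come less far at the saddle points of the more downhill steps; this step is of the less downhill half. From class to class: of the 87 classes computed alike, the third whose median reaction energies are the most downhill (-107.9 kcal/mol to -31.5 kcal/mol) has its classes' saddle points at a median of 27%, the middle third 39%, the third at the uphill end (-9.5 kcal/mol to +39.7 kcal/mol) 51%; this step's class, at -6.2 kcal/mol, is of the last third; for related steps textbooks know this direction, the more downhill the earlier the saddle point, as the Hammond postulate. On a next step of this step's class allow for 4 points to either side of the class's median: eight of ten or more of its steps lie within that; less far the more downhill that next step is.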